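`C[C:3](C)=[C:4]=O.c1csc([C:6]#[CH:5])c1>>C[C:3]1(C)[C:4](=O)[C:6](c2cccs2)=[CH:5]1`

`C[C:3](C)=[C:4]=O.C[C:6]#[CH:5]>>C[C:3]1(C)[C:4](=O)[C:6](C)=[CH:5]1`

The two reactions shown share their class: either one, taken from left to right as drawn, is a [2+2] cycloaddition of a ketene with an alkyne to a cyclobutenone.

The single change between the two structures is the group on C6: a 2-thienyl group, joined through the ring carbon next to sulfur, in the 2-thienyl member, and a methyl group in the methyl member. On the left-hand side of each reaction stand two molecules. One is the same in both members: the ketene `C[C:3](C)=[C:4]=O`, which carries two methyl groups on C3 and has C3 doubly bonded to C4. The other is a terminal alkyne, `[CH:5]#[C:6]c1cccs1` in the 2-thienyl member and `[CH:5]#[C:6]C` in the methyl member, with a triple bond between C5, which bears hydrogen, and C6. On the right-hand side stands one molecule, `C[C:3]1(C)[CH:5]=[C:6](c2cccs2)[C:4]1=O` in the 2-thienyl member and `C[C:6]1=[CH:5][C:3](C)(C)[C:4]1=O` in the methyl member. It is a cyclobutenone, a four-membered ring with a carbonyl group. The right-hand side has two bonds that the left-hand side lacks: C3-C5 and C4-C6 form. C3-C4 drops to a single bond, and C6-C5 stands as a double bond in place of the triple bond. The changed group sits on C6 on both sides, directly on an atom whose bonds change: on an alkyne carbon on the left-hand side, and on a ring carbon doubly bonded to C5 and singly to C4 on the right-hand side.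

The level B3LYP-D3(BJ)/def2-SVP and electronic energy are common to the four reaction energies; the structures of reactants and products were optimised once, in the gas phase, and both media use them; lower means more negative or less positive, and a lower member is named only where the two differ by more than 1.0 kcal/mol; one definition serves both members: right-hand side less left-hand side, taken between the separate, relaxed molecules of the two sides.

In the gas phase, -47.6 kcal/mol is computed as the reaction energy of the 2-thienyl member, -44.7 kcal/mol as that of the methyl member; the 2-thienyl member's reaction energy is the lower of the two, by 2.9 kcal/mol.

In a conductor-like polarizable continuum model of toluene the 2-thienyl member shows a reaction energy of -47.3 kcal/mol, the methyl member one of -44.3 kcal/mol: a difference of 3.0 kcal/mol, and the 2-thienyl member lies lower.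

The methyl member's reaction energy less the 2-thienyl member's equals the energy of an exchange on paper, in which the methyl member's reaction runs forwards and the 2-thienyl member's backwards.

Between the gas phase and the conductor-like model of toluene the shifts in reaction energy are +0.3 kcal/mol for the 2-thienyl member, +0.4 kcal/mol for the methyl member; the difference was +2.9 kcal/mol and becomes +3.0 kcal/mol: a change of 0.1 kcal/mol.

From 55 reactions of this class 63 pairs were formed and counted: signs aside, the median is 0.5 kcal/mol for a reaction energy's shift and 0.3 kcal/mol for a difference's change, and 0.9 kcal/mol bounds the change in eight pairs out of ten; 57 pairs can be ranked in the gas phase, and in the conductor-like model of toluene the ranking is unchanged in 54, reversed in none and lost, as too close, in 3; this pair is part of that count.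

If a further pair from the class is to be judged, estimate the difference in the conductor-like model of toluene by the one in the gas phase; eight times out of ten the two lie within 0.9 kcal/mol; the ranking is kept in 54 of 57 ranked pairs; the 0.3 kcal/mol of a difference compares with 0.5 kcal/mol for a reaction energy on its own: larger, though not double; the counts compare one setting with the other and give no verdict on the continuum model.

The rule, applied to this pair, misses by 0.1 kcal/mol, within the 0.9 kcal/mol allowed; the ranking is the same both times: the 2-thienyl member lies lower in the gas phase and in the conductor-like model of toluene.

How often such an estimate holds was counted on some computed cases of the class; for further cases it may hold less often.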